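`C=C/[CH:5]=[N+:3](/C)[CH2-:4].CC[C:6]#[C:7]C`

Five atoms make up the ring in which the bonds change: C4, N3, C5, C6 and C7. The reaction as drawn is `C=C/[CH:5]=[N+:3](/C)[CH2-:4].CC[C:6]#[C:7]C>>C=C[C@H:5]1[N:3](C)[CH2:4][C:7](C)=[C:6]1CC`. As drawn, from left to right, this step is a 1,3-dipolar cycloaddition of an azomethine ylide to an alkyne.

Start with the left partner. Its spine runs from the methylene carbon C4 through N3 to C5. N3 carries a methyl group and a formal plus charge, C4 carries the formal minus charge, and N3 is joined to C5 by a double bond as drawn. C5 holds one hydrogen and a vinyl group. The right partner is the alkyne `C[C:7]#[C:6]CC`: C6 bears an ethyl group and C7 a methyl group.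

Now read the right side of the arrow. Two new carbon-carbon bonds form, C5-C6 and C4-C7, and these close the ring. C5-C6 joins the carbon with the vinyl group to the carbon with the ethyl group; C4-C7 joins the methylene carbon to the carbon with the methyl group. Going round the ring from N3, the atoms are C4, C7, C6 and C5, and then N3 again. C5-N3 drops to a single bond. C6-C7, a triple bond in the alkyne, is a double bond in the ring. The formal charges are gone from the drawing, and C5 is now a stereocentre that still holds the vinyl group.

For all that comes, the setting, unless another is named: electronic energy, B3LYP-D3(BJ)/def2-SVP, the gas phase, with a barrier measured from the complex of the two partners; the bond orders are of Wiberg's kind, in the IAO basis and the charges are IAO charges.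

Where on the path does the transition state stand? The transition state comes at 29% of the stretch of the path in which the bonds change. The atoms to watch there are C5 with C6 and C4 with C7. Once 29% of the stretch of the path in which the bonds change lies behind, the electronic energy at B3LYP-D3(BJ)/def2-SVP in the gas phase has come to 7.8 kcal/mol above the complex of the two partners; C5-C6 measures 2.60 Å (bond order 0.17), C4-C7 measures 2.31 Å (0.27).

How high is the barrier? The calculation gives a barrier that comes to 7.8 kcal/mol above the complex of the two partners, in electronic energy at B3LYP-D3(BJ)/def2-SVP in the gas phase. Right beside it stands a barrier that comes to 9.1 kcal/mol above the complex of the two partners, in electronic energy at ωB97M-V/def2-TZVP//B3LYP-D3(BJ)/def2-SVP in the gas phase.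

How far have the two forming bonds come at the transition state? At the transition state the two forming bonds stand, on average, at 22% of their change in bond order; under 40% counts as early and over 60% as late, so it is early; the per cent of the stretch measures something else, the place on the way. The path has a single stage.

What do C5-C6 and C4-C7 look like on the far side of the barrier? Once 97% of the stretch of the path in which the bonds change lies behind, the electronic energy at B3LYP-D3(BJ)/def2-SVP in the gas phase has come to 47.3 kcal/mol below the complex of the two partners; C5-C6 measures 1.68 Å (bond order 0.89), C4-C7 measures 1.55 Å (0.97). The path goes on beyond the point at 97% of that stretch: the energy there is still 18.6 kcal/mol above the minimum at the product end of the path. The computed step has a -65.9 kcal/mol reaction energy between the minima at the two ends of the path, in electronic energy at B3LYP-D3(BJ)/def2-SVP in the gas phase.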